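`S1[C@@H]([CH2:6])CN(S(=O)(c2ccc(cc2)F)=O)c2c1cc(cc2)C(C(F)(F)F)(C(F)(F)F)O.O(C(=O)[CH:8]=[CH2:1])C`

How far apart are C6 and C1 in the transition state, and how high is the climb to it?

The step as drawn: `S1[C@@H]([CH2:6])CN(S(=O)(c2ccc(cc2)F)=O)c2c1cc(cc2)C(C(F)(F)F)(C(F)(F)F)O.O(C(=O)[CH:8]=[CH2:1])C>>FC(C(O)(C(F)(F)F)c1ccc2N(S(=O)(c3ccc(cc3)F)=O)C[C@@H](Sc2c1)[CH2:6][CH2:1][CH:8]C(=O)OC)(F)F`. The step is an attack of a carbon radical on an alkene that bears an acceptor group.

Read the substrate first. C6 is a methylene end carrying the unpaired electron. It is bonded to a ring carbon that also bears sulfur and a ring methylene joined to nitrogen. Those two heteroatoms belong to a six-membered ring fused to a benzene ring. The nitrogen carries a sulfonyl group with a fluorophenyl ring, and the benzene ring carries a carbon with a hydroxyl group and two trifluoromethyl groups.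

In the methyl acrylate, C1 is the bare methylene end of the alkene and C8 bears the ester group. One bond forms: C6-C1. C1-C8 becomes a single bond, and in the product the unpaired electron sits on C8, beside the ester group.

So, two things to check. How long is the forming bond at the saddle point? And does C1-C8 there look like the drawn double bond or the drawn single bond?

The computed structure shows C6-C1 measuring 2.31 Å in the transition state and C1-C8 measuring 1.35 Å in the transition structure. For the alkene bond, the reference on the left of the arrow is C1-C8 measuring 1.33 Å at the path's reactant end. On the right of the arrow stand C6-C1 measuring 1.54 Å at the end of the path and C1-C8 measuring 1.48 Å at the product end.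

Now the energies: barriers start from the partners' complex, as gas-phase free energy (low modes treated after Grimme, at 298 K and 1 atm). OrbMol v2 (a neural network potential) provided coordinates and energies. The addition has a barrier of 6.3 kcal/mol. And where does the step finish? The computation finds a reaction energy of -22.6 kcal/mol, from the first minimum to the last. The barrier is counted from a single arrangement and conformer of the partners, and a lower one may exist. The potential was built to copy ωB97M-V/def2-TZVPD.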